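We stand where the forecaster stood, in front of two structures and one arrow: `CO/[CH:9]=[CH:2]/[CH:8]=[CH2:1].O=C[C:6]#[C:7]c1ccccc1>>CO[C@H:9]1[CH:2]=[CH:8][CH2:1][C:6](C=O)=[C:7]1c1ccccc1`. As drawn, from left to right, this step is a Diels-Alder reaction with an alkyne as the dienophile. Turning an acyl group about its bond to the alkyne carbon can give more than one saddle point, and only one of them is given here, so its barrier is not shown to be the lowest; a check of eight reactions of amide, aldehyde, trifluoromethyl ketone and diester alkynes (b3lyp-d3bj with def2-svp, up to five starts each) found two to four, the two lowest about the same in height on six, close on two. Partner A is `[CH2:1]=[CH:8]/[CH:2]=[CH:9]/OC`, which bears C1, C2, C8 and C9, and partner B is `O=C[C:6]#[C:7]c1ccccc1`, which bears C6 and C7.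

The forecaster reasoned that the methoxy group on C9 should raise the electron density of partner A, with the largest coefficient at the far end, C1. It reasoned that the aldehyde group on C6 should pull electron density out of the triple bond and leave C7 as the most electrophilic site. The forecaster judged that pairing C1 with C6 and C9 with C7 should lower the barrier, mistaking this for the polarity-matched pairing, which would join C1 to C7. The forecaster thought that an alkyne should be somewhat less reactive than an alkene, and that this should temper the supposed benefit. It reasoned that the balance of those two effects should set the barrier. The forecaster reasoned that C9-C7 should be the more advanced bond on the mistaken premise that it links the two most polarized carbons, whereas the nucleophilic end that matches C7 is C1, not C9. It expected C1-C6 to lag and to stay the longer of the two. The forecaster thought that so strongly exothermic a reaction should have an early transition state.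

Now let us read the board again before we turn to the calculation. Two bonds form, C1-C6 and C9-C7. C1-C8 and C2-C9 each drop to a single bond, and C8-C2 rises to a double bond. The triple bond C6-C7 drops to a double bond. In the product, C1, C8, C2, C9, C7 and C6 make a ring of six atoms, and C9 keeps its methoxy group.

What does the calculation put between the two ends of the path? It locates a saddle point with a single imaginary frequency of 336i cm-1, and the path runs in one stage. How far apart are the reacting ends at that point? We take C1-C6 and write down its two values: the product has a C1-C6 distance of 1.51 Å at the product end of the path, and the saddle point has a C1-C6 distance of 2.08 Å at the transition state. The forecast of 2.50 Å for C1-C6 was 0.42 Å too long. On the other side of the ring, the product has a C9-C7 distance of 1.52 Å at the product end of the path, and the saddle point has a C9-C7 distance of 2.66 Å at the transition state. The forecast of 2.15 Å for C9-C7 was 0.51 Å too short.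

We are ready for energies, and one line has to go on the board beforehand: what follows is enthalpy at ωB97M-V/def2-TZVP on geometries from B3LYP-D3(BJ)/def2-SVP in the gas phase, with each barrier counted from the separated molecules, wherever nothing else is named. Between the two ends of the path stands a reaction energy of -57.1 kcal/mol at ωB97M-V/def2-TZVP//B3LYP-D3(BJ)/def2-SVP in the gas phase, in enthalpy, between the separate, relaxed molecules of the two sides. How high is the climb on the way? Keeping the structures of the saddle point and of the minima on both sides as B3LYP-D3(BJ)/def2-SVP gave them, the barrier in enthalpy above the separated molecules in the gas phase is 10.9 kcal/mol at B3LYP-D3(BJ)/def2-SVP, 10.8 kcal/mol at B3LYP-D3(BJ)/6-31G(d), 16.5 kcal/mol at M06-2X/6-311+G(d,p), 20.2 kcal/mol at ωB97X-D/def2-TZVP and 19.2 kcal/mol at ωB97M-V/def2-TZVP. The blind forecast of 15.0 kcal/mol for the barrier in enthalpy above the separated molecules at ωB97M-V/def2-TZVP//B3LYP-D3(BJ)/def2-SVP in the gas phase was 4.2 kcal/mol too low.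

How is that climb shared between the partners? Taking the saddle point apart into its two molecules, the electronic distortion energy of partner A at B3LYP-D3(BJ)/def2-SVP in the gas phase, 13.9 kcal/mol, and that of partner B, 13.5 kcal/mol, are about the same. Held in those shapes, the two partners show an electronic interaction energy of -16.9 kcal/mol between the two distorted partners at the transition state at B3LYP-D3(BJ)/def2-SVP in the gas phase. For the frontier orbitals of the separate molecules, the gap from the HOMO of partner A to the LUMO of partner B at B3LYP-D3(BJ)/def2-SVP, 3.4 eV, is smaller than the gap from the HOMO of partner B to the LUMO of partner A at B3LYP-D3(BJ)/def2-SVP, 6.5 eV.

Let us now follow the electrons and the bonds. Bond orders are Wiberg bond orders in the IAO basis and charges are IAO charges, at B3LYP-D3(BJ)/def2-SVP. At the saddle point, partner A has given up 0.18 e of charge at the transition state, and partner B has taken up 0.18 e of charge at the transition state. For the two new bonds, the saddle point shows C1-C6 with a bond order of 0.39 at the transition state and C9-C7 with a bond order of 0.14. For the bonds drawn double in partner A, we read C1-C8 with a bond order of 1.49 and C2-C9 with a bond order of 1.52. The bond between them shows C8-C2 with a bond order of 1.32, and the alkyne bond has C6-C7 with a bond order of 2.28. The motion over the saddle point goes on the board as well: C1-C6 makes up 84% of the stretching of the two forming bonds in the imaginary mode, and C9-C7 makes up 16% of the stretching of the two forming bonds in the imaginary mode. How far have the new bonds come? C1-C6 has made 38% of its change in bond order at the transition state, and C9-C7 has made 14% of its change in bond order. The two forming bonds have made 26% of their change in bond order on average. The blind forecast that the transition state would be early holds: the transition state is early.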